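`COC(OC)[CH2:3][C:1]Cl`

Chlorine sits on C1, and a carbon bearing two methoxy groups sits on the neighbouring C3, in the step drawn as `COC(OC)[CH2:3][C:1]Cl>>COC(OC)/[CH:3]=[CH:1]\Cl`. The step drawn here, read from left to right, is a 1,2-shift of hydrogen in a singlet carbene. The reactant `COC([CH2:3][C:1]Cl)OC` is a short open chain with the carbene centre at its end. That centre is C1: it is bonded to C3 and to chlorine and to nothing else, and it carries no hydrogen. C3 is a methylene carbon with two hydrogens, one of them named H3, and it links C1 to the carbon with the methoxy groups. That carbon in turn carries one hydrogen of its own and both oxygens, and each oxygen carries a methyl group.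

Three atoms take part in the change: C1, C3 and H3. The H3-C3 bond breaks and the H3-C1 bond forms, which places this hydrogen on the neighbouring carbon of the chain. C3-C1, a single bond in the reactant, rises to a double bond. The bond from C1 to chlorine stays in place. So do the bond from C3 to the carbon with the methoxy groups, the second hydrogen on C3 and both methoxy groups. Nothing enters and nothing leaves: one molecule goes in, one comes out, and both hold the same atoms.

In the product `COC(/[CH:3]=[CH:1]\Cl)OC`, C1 now bears chlorine and the former H3, and C3 bears its remaining hydrogen and the carbon with the two methoxy groups. As drawn, chlorine and that carbon stand on the same side of the new double bond.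

Counted from the reactant at its lowest located minimum; in this class one molecule passes through the saddle point; all at B3LYP-D3(BJ)/def2-SVP, geometries and harmonic frequencies too, as an ideal gas at 298.15 K and 1 atm. The Gibbs free energy of activation is the electronic barrier plus the changes in zero-point energy and thermal enthalpy, plus the entropy term, which is minus the temperature times the change in entropy. The barrier goes from 11.8 kcal/mol in electronic energy to 10.2 kcal/mol in free energy: by -1.6 kcal/mol. 117 reactions counted for the class: a median correction of -1.6 kcal/mol, four in five between -2.6 kcal/mol and -0.8 kcal/mol; here it lies inside that range. A margin of 1.0 kcal/mol around the electronic barrier less 1.6 kcal/mol took in at least four in five of these reactions: keep it for a further reaction. 11.8 kcal/mol less 1.6 kcal/mol leaves 10.2 kcal/mol; computed: 10.2 kcal/mol; the gap, 0.0 kcal/mol, lies inside the margin.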